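In `C[BH-:6](C)[O+:4]=[C:1](c1ccco1)C1CC1>>C[B:6](C)[O:4][C@H:1](c1ccco1)C1CC1` the bond to be made is H6-C1 and the bond to be broken is B6-H6. As drawn, from left to right, this step is a hydride shift from boron to carbon in the Lewis adduct of a borane and a carbonyl compound. In the reactant, B6 has four neighbours: two methyl groups, H6 and O4. H6 is the one hydrogen on B6, and C1 carries no hydrogen in the reactant. B6 bears the formal negative charge of the adduct and O4 the formal positive charge. O4 is joined to C1 by a double bond. C1 also carries two rings: a five-membered furan ring, bound through the carbon next to the ring oxygen, and a three-membered cyclopropane ring. H6 passes from B6 to C1, and C1-O4 drops to a single bond. The product carries no formal charges. B6 there has three neighbours, the two methyl groups and O4, and O4 links B6 to C1. C1 now has four different substituents, O4, the former H6, the furan ring and the cyclopropane ring, and is a stereocentre, drawn as one configuration. All barriers rest on electronic energies from B3LYP-D3(BJ)/def2-SVP; every structure stays as optimised in the gas phase; a solvent model changes the energy alone; barriers are heights above the reactant at its lowest located minimum. In a conductor-like polarizable continuum model of acetonitrile this step's barrier is 17.8 kcal/mol; in the SMD (solvation model based on density) continuum model of acetonitrile it is 18.6 kcal/mol, and the shift is +0.8 kcal/mol. Taking the 257 counted steps of the class together, the barrier shifts by a median of +0.6 kcal/mol, in eight of ten steps by +0.3 kcal/mol to +0.8 kcal/mol; this step belongs to those counted and lies at the upper edge of that span. If a further step of this class is in question, add 0.6 kcal/mol to its barrier in the conductor-like model of acetonitrile to estimate the one in the SMD model of acetonitrile, the margin being 0.3 kcal/mol (so far does the span reach from its median); the margin speaks of the shift alone and leaves open whether either model is right. This step's barrier by the rule is 17.8 kcal/mol plus 0.6 kcal/mol, which is 18.4 kcal/mol; the barrier computed in the SMD model of acetonitrile is 18.6 kcal/mol, so that 0.2 kcal/mol lies between the two, inside the margin; with nothing added the gap would be 0.8 kcal/mol.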